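I begin with the bonds that form and break, in this step: `[CoH:5]<-1(<-[CH2:4]=[CH:2]1Cn1sc(n(Cc2ccccc2)c1=O)=O)(<-[P:3](C)(C)C)(<-[C-:1]#[O+])<-[C-]#[O+]>>[Co:5](<-[P:3](C)(C)C)([CH2:4][CH2:2]Cn1c(=O)n(c(s1)=O)Cc1ccccc1)(<-[C-]#[O+])<-[C-:1]#[O+]`. C2-H5 forms, and Co5-H5 and Co5-C2 pass into an agostic contact. The step is a hydride shift from cobalt to the inner carbon of a bound alkene. Now I read what sits on the metal. In the starting complex Co5 holds trimethylphosphine and two carbon monoxide ligands. Cobalt also carries the hydride H5 and the side-on alkene C2-C4. C4 is the bare methylene end of that alkene. C2 holds the arm, a methylene link to a thiadiazolidinedione ring, and a benzyl group caps the ring. In the drawn end form, C4 is bonded to Co5 as an alkyl carbon. Both geometries and energies come from the neural network potential OrbMol v2; OrbMol v2 approximates ωB97M-V/def2-TZVPD, and a small network trained at that level on similar steps corrected both geometries and energies. All three points were treated as singlets.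

The forecaster was given the drawing, the kind of step, the method and a note on the starting form, but no number. The forecaster read a crowded, electron-rich hydride with H5 opposite the donating phosphine, and it judged the Co5-H5 bond fairly labile. It reasoned that the alkene sat across the wrong plane, and that the first cost lay in turning it until C2 and C4 came into line with the hydride. It argued that this turn gave up some back-donation from the metal, while the carbon monoxide ligands competed for the same density and the phosphine both fed the metal and tightened its hold on the alkene. It expected only a moderate barrier, as hydrogen moves easily on a first-row metal. It pictured a tight cyclic saddle point, with H5 still near Co5 and the distance from C2 to H5 still long. It saw the end form as an unsaturated alkyl, its open site partly filled by a neighbouring carbon-hydrogen contact or by the ring carbonyl on the flexible arm. It judged the step nearly balanced and slightly downhill.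

Now I turn to the calculation. At the start the alkene lies across the line from Co5 to H5, and at the saddle point it is still partly turned. At the start P3 stands opposite H5 on Co5, and at the end it stands beside H5. Where does the hydrogen sit at the saddle point? C2-H5 is 1.58 Å at the saddle point and 1.18 Å after the step. The forecast of 1.70 Å for C2-H5 at the transition state lay 0.12 Å too long. And the metal's hold on H5? Co5-H5 passes from 1.46 Å through 1.49 Å at the saddle to 1.72 Å. The guess of 1.50 Å for Co5-H5 in the transition structure ended up 0.01 Å too long. I check the inner carbon next. Before the step Co5-C2 is 2.06 Å, at the saddle point 2.07 Å, after the step 2.20 Å. Then I follow the old alkene. C2-C4 runs from 1.40 Å before the step to 1.42 Å at the saddle point and to 1.50 Å after the step. Co5-C4 passes from 2.03 Å at the saddle to 1.96 Å after the step. Two angles frame the moving hydrogen. At the saddle point the angle C4-Co5-H5 comes to 84°, and the angle Co5-H5-C2 measures 84° at the saddle point. One carbonyl ligand is left to check. Co5-C1 is 1.77 Å before the step, 1.80 Å at the transition state and 1.75 Å after the step. The end form needs a note of its own. At the end H5 and C2 are held by Co5 in an agostic contact that is not drawn.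

Then I take the energies. Gas-phase electronic energy is meant, counted from the first minimum. The step takes a climb of 10.2 kcal/mol to the saddle point. The path was followed from a single starting conformer. For the barrier the forecast stood at 12.0 kcal/mol, 1.8 kcal/mol too high. Counted from the start, the final form is 3.5 kcal/mol higher. The end form then faces a return barrier of 6.7 kcal/mol. The forecast of -3.0 kcal/mol for the end minus the start lay 6.5 kcal/mol too low. I finish with a few notes to myself. Forms with the ligands rearranged were not computed. No other reactive group of the molecule was tested. Zero-point energy is missing from the electronic energies, and a hydrogen moves in this step.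

The calculation did not choose which carbon ends on cobalt; the drawing set it.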